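`CC[C:8]1=[CH:2][CH:3]=[CH:9]C1.C[CH:1]=[O:7]`

An ethyl group sits on C8 and a methyl group on C1 in the reaction as drawn, `CC[C:8]1=[CH:2][CH:3]=[CH:9]C1.C[CH:1]=[O:7]>>CC[C@@:8]12C[C@@H:9]([CH:3]=[CH:2]1)[O:7][C@@H:1]2C`. As drawn, from left to right, this step is a hetero-Diels-Alder reaction of a diene with a heterodienophile.

The diene `CC[C:8]1=[CH:2][CH:3]=[CH:9]C1` is a cyclopentadiene with the ethyl group as its sole substituent. Its five-membered carbocycle holds the double bonds C8-C2 and C3-C9, linked through the single bond C2-C3, and an unlabelled methylene carbon joins C8 to C9. C8 carries the ethyl group and no hydrogen, while C2, C3 and C9 each carry one hydrogen. The two ends of the diene therefore differ as drawn: C8 bears the ethyl group and C9 a hydrogen. The heterodienophile `C[CH:1]=[O:7]` is acetaldehyde, in which C1 carries the methyl group and one hydrogen and is doubly bonded to O7.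

The drawn pairing joins the ethyl-bearing C8 to the carbonyl carbon C1, and C9 to the oxygen O7. Two bonds form in this step: C8-C1 and C9-O7. None breaks. Four bonds change order: C8-C2 drops to a single bond, C3-C9 drops to a single bond, C1-O7 drops to a single bond, and C2-C3 rises to a double bond. At the saddle point the reacting atoms C8, C1, O7, C9, C3 and C2 form a ring of six atoms, and the transition state is exo.

The product `CC[C@:8]12[CH:2]=[CH:3][C@H:9](C1)[O:7][C@@H:1]2C` is bicyclic, with a new oxygen-containing ring bridged by the methylene carbon. C8 now bears the ethyl group, the methylene carbon, C2 and C1; C1 bears O7, the methyl group and a hydrogen; C9 bears O7, C3, the methylene carbon and a hydrogen.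

The geometries come from B3LYP-D3(BJ)/def2-SVP; the barriers, electronic energies in the gas phase, count from the separated molecules. From B3LYP/def2-SVP to B3LYP-D3(BJ)/def2-SVP this step's barrier goes from 28.0 kcal/mol to 20.0 kcal/mol: by -8.0 kcal/mol. In its class, 638 steps computed alike, the same change comes to -7.2 kcal/mol in the median and to between -8.9 kcal/mol and -6.0 kcal/mol in eight of ten: this step lies inside that span. Add the class's median to a barrier at B3LYP/def2-SVP: in eight of ten or more of these steps the sum lay within 1.7 kcal/mol of the barrier at B3LYP-D3(BJ)/def2-SVP; on a next step of the class allow for as much. For this step too the sum came within the allowance: 20.8 kcal/mol, 0.8 kcal/mol from its barrier at B3LYP-D3(BJ)/def2-SVP.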